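`O=[S@:6]1[CH2:4][C:9](c2c(F)c(F)c(F)c(F)c2F)=[CH:5][CH2:3][O:7]1`

C9 carries a pentafluorophenyl group, C5 bears one hydrogen, and C4 and C3 are methylene carbons. C4 is bonded to the sulfur atom S6, C3 is bonded to the oxygen atom O7, and S6 also carries an oxo oxygen that has no label. The step as drawn is `O=[S@:6]1[CH2:4][C:9](c2c(F)c(F)c(F)c(F)c2F)=[CH:5][CH2:3][O:7]1>>O=[S:6]=[O:7].Fc1c(F)c(F)c([C:9](=[CH2:4])[CH:5]=[CH2:3])c(F)c1F`. The step drawn here, read from left to right, is a retro-hetero-Diels-Alder loss of sulfur dioxide from a sultine to a diene. The left side holds one molecule, the sultine `O=[S@:6]1[CH2:4][C:9](c2c(F)c(F)c(F)c(F)c2F)=[CH:5][CH2:3][O:7]1`, with a ring of six atoms that runs S6, C4, C9, C5, C3, O7 and back to S6. The carbon-carbon double bond of this ring joins C9 to C5. S6 is drawn as a stereocentre. The right side holds two molecules. One is sulfur dioxide `O=[S:6]=[O:7]`, made up of S6, O7 and the oxo oxygen. The other is the diene `[CH2:3]=[CH:5][C:9](=[CH2:4])c1c(F)c(F)c(F)c(F)c1F`, a chain of four carbons in the order C4, C9, C5, C3, with methylene ends at C4 and C3 and the pentafluorophenyl group on the inner carbon C9. Two bonds break: C4-S6 and C3-O7. C4 is bonded directly to C9, whereas C5 stands between C3 and C9. No bond joins a pair of atoms that was unbonded in the sultine. C4-C9 rises to a double bond, and C5-C3 rises to a double bond. C9-C5 drops to a single bond. O7-S6 rises to a double bond. S6 is no stereocentre in sulfur dioxide. A reaction energy is the difference between the separate, relaxed molecules of the two sides; the geometries come from B3LYP-D3(BJ)/def2-SVP and stay the same at both levels; all energies are electronic energies in the gas phase. For this step the calculation gives a reaction energy of 11.9 kcal/mol at M06-2X/def2-TZVP and of 9.3 kcal/mol at ωB97M-V/def2-TZVP; the shift is -2.6 kcal/mol. Within the class, over 326 counted steps, the median shift is -2.0 kcal/mol and eight of ten fall between -2.5 kcal/mol and -1.1 kcal/mol; this step is among those counted and lies under that span. With a further step of this class in hand, the reaction energy at ωB97M-V/def2-TZVP is estimated as the one at M06-2X/def2-TZVP less 2.0 kcal/mol, usually to within 0.9 kcal/mol, as far as that span reaches from the median; what the margin covers is the shift's spread among the counted steps, not the error of either level. For this step the rule yields 11.9 kcal/mol less 2.0 kcal/mol, that is 9.9 kcal/mol; the value computed at ωB97M-V/def2-TZVP is 9.3 kcal/mol; the difference, 0.6 kcal/mol, is inside the margin; a step beyond the span's end nearer the median can still lie inside the margin, which is the span's longer side.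

How often such an estimate holds was counted on some computed cases of the class; for further cases it may hold less often.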